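The ethyl member is `CC(C)/[CH:2]=[S+:3]/[O-:1].CC[C:9]#[CH:7]>>CC[C:9]1=[CH:7][C@@H:2](C(C)C)[S:3][O:1]1`, and the trifluoromethyl member is `CC(C)/[CH:2]=[S+:3]/[O-:1].FC(F)(F)[C:9]#[CH:7]>>CC(C)[C@H:2]1[S:3][O:1][C:9](C(F)(F)F)=[CH:7]1`.

Each of the two reactions drawn here, read from left to right, is a 1,3-dipolar cycloaddition of a sulfine (a thiocarbonyl oxide) to an alkyne.

One group is changed between the two structures: the substituent on C9, an ethyl group in the ethyl member and a trifluoromethyl group in the trifluoromethyl member. Everything else is the same. The sulfine carries an isopropyl group and a hydrogen on C2; C2 is double-bonded to S3, and S3 holds O1, with a formal plus on S3 and a formal minus on O1. The alkyne is terminal: C7 bears a hydrogen, C9 bears the changed group, and a triple bond joins the two. In both members two new bonds form, C2-C7 and O1-C9, and C2-S3 drops to a single bond. C7-C9 ends up as a double bond. The changed group stands directly on C9, an atom that gains a bond. Each product is a neutral five-membered ring made of C2, S3, O1, C9 and C7, with sulfur and oxygen side by side, the isopropyl group on C2 and the ethyl or trifluoromethyl group on C9.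

The kind of energy and the level stay the same throughout: electronic energy, at B3LYP-D3(BJ)/def2-SVP; no lower barrier is named where the two lie within 1.0 kcal/mol; the geometries come from the gas phase for both media; either member's barrier starts from the separated molecules.

In the gas phase the calculation gives 10.2 kcal/mol for the ethyl member and 9.2 kcal/mol for the trifluoromethyl member: 1.0 kcal/mol apart, and so too close to call.

In a conductor-like polarizable continuum model of toluene the barrier is 11.7 kcal/mol for the ethyl member and 9.9 kcal/mol for the trifluoromethyl member; the gap is 1.8 kcal/mol, and the lower barrier is the trifluoromethyl member's.

Going from the gas phase to the conductor-like model of toluene, the barrier of the ethyl member moves by +1.5 kcal/mol, that of the trifluoromethyl member by +0.7 kcal/mol; with its sign, as the trifluoromethyl member's barrier less the ethyl member's, the gap reads -1.0 kcal/mol and then -1.8 kcal/mol: a move of 0.8 kcal/mol.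

Among 562 counted pairs that 457 reactions of the class form, a single barrier moves by a median of 1.6 kcal/mol, the gap of a pair by a median of 0.2 kcal/mol, signs left aside; eight of ten gaps stay within 0.5 kcal/mol; 276 of the pairs have a gap that is called in the gas phase: in the conductor-like model of toluene the order is kept in 243 of these, turned round in none and too close to call in 33; this pair is among those counted.

If a further pair of this class is in question, the gap in the conductor-like model of toluene is usually found within 0.5 kcal/mol of the gap in the gas phase; a single barrier is another matter: its median move, 1.6 kcal/mol, is at least twice the gap's, 0.2 kcal/mol; how true the continuum model is lies outside these numbers.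

This pair's own move of the gap, 0.8 kcal/mol, lies beyond the 0.5 kcal/mol that covers eight cases of ten; the order of the two is too close to call in the gas phase and called in the conductor-like model of toluene, with the trifluoromethyl member the lower.

How often such an estimate holds was counted on some computed cases of the class; for further cases it may hold less often.

The def2-SVP basis is too small for the bonds of oxidised sulfur. Outside that comparison, on the same geometries, the more reliable ωB97M-V/def2-TZVP gives gas-phase barriers of 20.4 kcal/mol for the ethyl member and 19.2 kcal/mol for the trifluoromethyl member.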